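`CC(=O)O[C:5]1=[CH:6][CH:8]=[CH:4][S:2][C:1]1(C)C`

C1 carries two methyl groups and is bonded to S2 and to C5. C5 carries the acetoxy group through its ester oxygen, and its other ring neighbour is C6. S2 sits between C1 and C4, while C4, C8 and C6 each bear one hydrogen. The six ring atoms are C1, S2, C4, C8, C6 and C5.

Taken strictly as drawn, the step is this: `CC(=O)O[C:5]1=[CH:6][CH:8]=[CH:4][S:2][C:1]1(C)C>>CC(=O)O[C:5](/[CH:6]=[CH:8]\[CH:4]=[S:2])=[C:1](C)C`.

The step drawn here, read from left to right, is a six-electron ring opening of a 2H-thiopyran, in which the bond from sulfur to the saturated ring carbon breaks, to an open-chain thiocarbonyl compound with a cis middle double bond.

Only S2-C1 breaks. Comparing the two sides as drawn, S2-C4, C1-C5 and C6-C8 each rise to a double bond, while C5-C6 and C8-C4 each drop to a single bond.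

The forecaster reasoned that six electrons would move in a cycle. Bond breaking and the shift of the pi bonds should then happen together, in one stage. The forecaster judged the sulfur-carbon single bond to be long and weak. The methyls on C1 should stabilize the alkene forming between C1 and C5. The acetoxy group on C5 should give some further help. The forecaster argued that the new carbon-sulfur double bond would be a poor pi bond. The open form should therefore lie distinctly above the ring. The forecaster inferred a figure for the barrier from these opposing effects. An uphill step should have a saddle point that resembles the product, with S2-C1 largely broken and the transition state late.

A sceptic wants numbers for each of these claims, and the terms must be fixed beforehand. For the energies, the level is B3LYP-D3(BJ)/def2-SVP in the gas phase, the energies are given in electronic energy and a barrier is counted from the minimum at the reactant end of the path, unless something else is named. For the bonds, the bond orders are of Wiberg's kind, in the IAO basis and the charges are IAO charges.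

What are the length and bond order of S2-C1 near the start? 1% of the way along the stretch of the path in which the bonds change, the electronic energy at B3LYP-D3(BJ)/def2-SVP in the gas phase lies 6.4 kcal/mol above the minimum at the reactant end of the path; S2-C1 measures 1.99 Å (bond order 0.89).

Where on that stretch does the saddle point come? The transition state is reached at 66% of the stretch of the path in which the bonds change.

And what has become of S2-C1 there? 66% of the way along the stretch of the path in which the bonds change, the electronic energy at B3LYP-D3(BJ)/def2-SVP in the gas phase lies 23.5 kcal/mol above the minimum at the reactant end of the path; S2-C1 measures 2.70 Å (bond order 0.26).

At 66% of that stretch the path is not yet at its end: the energy there lies 4.2 kcal/mol above the minimum at the product end of the path. The calculation finds a reaction energy of 19.3 kcal/mol at B3LYP-D3(BJ)/def2-SVP in the gas phase, in electronic energy, between the minima at the two ends of the path.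

How high is the top of the path, and does the answer depend on the method? The calculation arrives at a barrier of 31.6 kcal/mol at ωB97M-V/def2-TZVP//B3LYP-D3(BJ)/def2-SVP in the gas phase, in electronic energy, above the minimum at the reactant end of the path. Beside that stands a barrier of 23.5 kcal/mol at B3LYP-D3(BJ)/def2-SVP in the gas phase, in electronic energy, above the minimum at the reactant end of the path. The blind forecast of 28.0 kcal/mol for the barrier in electronic energy above the minimum at the reactant end of the path at B3LYP-D3(BJ)/def2-SVP in the gas phase was 4.5 kcal/mol too high.

And the breaking bond at the saddle point? The blind forecast that the transition state would be late holds: at the transition state the breaking bond stands at 76% of its change in bond order; under 40% counts as early and over 60% as late, so it is late; the per cent of the stretch measures something else, the place on the way.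

One matter remains, the shape of the path: the blind forecast that the path would run in one stage does not hold: the path runs in two stages through a single transition state, with no minimum between them.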